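`CC[C:8](C)=[N+:3]=[N-:1].COC[C:7]#[CH:6]>>CC[C@@:8]1(C)[N:3]=[N:1][C:7](COC)=[CH:6]1`

`CC[C:8](C)=[N+:3]=[N-:1].C[C:7]#[CH:6]>>CC[C@@:8]1(C)[N:3]=[N:1][C:7](C)=[CH:6]1`

The two reactions shown share their class: either one, taken from left to right as drawn, is a 1,3-dipolar cycloaddition of a diazo compound to an alkyne.

The single change between the methoxymethyl member and the methyl member is the group on C7: a methoxymethyl group in the one, a methyl group in the other. On the left-hand side of each reaction stand two molecules. One is the same diazo compound in both members: C8 carries an ethyl and a methyl group and is doubly bonded to N3, which bears a positive formal charge and is bonded in turn to the terminal N1, with a negative formal charge. The other is a terminal alkyne, with C6 bearing hydrogen and triply bonded to C7. On the right-hand side of each stands one molecule, a five-membered ring of C8, N3, N1, C7 and C6, free of formal charges. Its new bonds are C8-C6 and N1-C7. C8-N3 drops to a single bond, and C6-C7 drops to a double bond. C7 is thus an atom whose bonds change, and the varied group sits directly on it on each side. In the methoxymethyl member a methylene carbon is bonded to C7, and the ether oxygen stands on that methylene carbon and carries a methyl group of its own. In the methyl member the methyl carbon is bonded to C7, and the group ends there.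

Structures are not part of the comparison: reactants and products are the gas-phase ones in both media; for both members the reaction energy is taken between the separate, relaxed molecules of the two sides, right-hand side less left-hand side; which member has the lower, that is the more negative, reaction energy is said only for differences above 1.0 kcal/mol; the level B3LYP-D3(BJ)/def2-SVP and electronic energy are common to the four reaction energies.

In the gas phase the reaction energy of the methoxymethyl member is -58.5 kcal/mol and that of the methyl member -56.3 kcal/mol; the difference comes to 2.2 kcal/mol, and the lower value belongs to the methoxymethyl member.

Taken in a conductor-like polarizable continuum model of toluene, the reaction energy is -58.5 kcal/mol in the methoxymethyl member's case and -56.3 kcal/mol in the methyl member's: a difference of 2.2 kcal/mol, and the methoxymethyl member lies lower.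

The methyl member's reaction energy less the methoxymethyl member's equals the energy of an exchange on paper, in which the methyl member's reaction runs forwards and the methoxymethyl member's backwards.

As the medium changes, the methoxymethyl member's reaction energy shifts by 0.0 kcal/mol, the methyl member's by 0.0 kcal/mol; the difference is +2.2 kcal/mol both times: unchanged to the tenth.

In this class, where 329 pairs of 315 reactions are counted, the median sizes are 0.5 kcal/mol for the shift of a reaction energy and 0.3 kcal/mol for the change of a difference; in eight pairs out of ten the change stays at 0.8 kcal/mol or less; a lower member is named in the gas phase in 261 pairs; in the conductor-like model of toluene that member stays lower in 241, gives way in none, and the call is too close in 20; this pair was itself counted.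

In the case of one more pair from this class, no correction is applied: the difference in the gas phase is taken over in the conductor-like model of toluene, and eight times out of ten that misses by 0.8 kcal/mol or less; the ranking is kept in 241 of 261 ranked pairs; single reaction energies are shifted more, but less than twice as much: 0.5 kcal/mol against 0.3 kcal/mol in the median; agreement between the two settings is counted; the accuracy of the continuum model is a separate matter.

The rule holds exactly here: the difference is the same to the tenth at both settings; in the gas phase as in the conductor-like model of toluene, the lower reaction energy belongs to the methoxymethyl member.

How often such an estimate holds was counted on some computed cases of the class; for further cases it may hold less often.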